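Take the drawing as it stands: `CC[C:5](=[O:8])[C@@:9](OC)([O-:6])[CH2:4]C(C)C>>CC[C@@:5]([O-:8])([C:9](OC)=[O:6])[CH2:4]C(C)C`. Where do the groups sit? On the left, C9 carries a methoxy group, the negatively charged oxygen O6 and the methylene carbon C4, which belongs to an isobutyl group. Next door, bonded to C9, stands C5, with an ethyl group and the carbonyl oxygen O8. On the right, C5 carries the ethyl group, the isobutyl group and the negatively charged O8, while C9 has become an ester carbon with its methoxy group and O6. Which bonds change? C9-C4 breaks and C4-C5 forms. O6-C9 rises to a double bond, and C5-O8 drops to a single bond.

As drawn, from left to right, this step is a 1,2-shift of a carbon group in the alkoxide adduct of an aliphatic 1,2-diketone, the migration step of the benzilic ester rearrangement.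

What does this shift cost you? How high is the saddle point, and does the answer change with the kind of energy you quote or the place where you start counting? Let us fix our convention. The setting, unless another is named: electronic energy, ωB97M-V/def2-TZVP//B3LYP-D3(BJ)/ma-def2-SVP (with p functions on hydrogen), a conductor-like polarizable continuum model of water, with a barrier measured from the reactant at its lowest located minimum; the geometries were optimised in that medium too.

Start with the bare electronic energy. In the calculation, the saddle point stands at a barrier of 30.0 kcal/mol in electronic energy above the reactant at its lowest located minimum at ωB97M-V/def2-TZVP//B3LYP-D3(BJ)/ma-def2-SVP (with p functions on hydrogen) in a conductor-like polarizable continuum model of water. Now bring in the vibrations, one layer at a time. With zero-point energy, you have a barrier of 28.9 kcal/mol in electronic energy with zero-point energy above the reactant at its lowest located minimum at ωB97M-V/def2-TZVP//B3LYP-D3(BJ)/ma-def2-SVP (with p functions on hydrogen) in a conductor-like polarizable continuum model of water. Enthalpy is the next stop, and there the step shows a barrier of 28.8 kcal/mol in enthalpy above the reactant at its lowest located minimum at ωB97M-V/def2-TZVP//B3LYP-D3(BJ)/ma-def2-SVP (with p functions on hydrogen) in a conductor-like polarizable continuum model of water. Go on to free energy and you reach a barrier of 29.2 kcal/mol in free energy (harmonic, 1 atm) above the reactant at its lowest located minimum at ωB97M-V/def2-TZVP//B3LYP-D3(BJ)/ma-def2-SVP (with p functions on hydrogen) in a conductor-like polarizable continuum model of water.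

What about the soft vibrations? In the treatment of low modes after Grimme, the entropy of each vibration lies between that of a harmonic oscillator and that of a free rotor, the softer the vibration the closer to the rotor, while zero-point energy and enthalpy stay harmonic. With that treatment, the step has a barrier of 29.1 kcal/mol in free energy (low modes after Grimme, 1 atm) above the reactant at its lowest located minimum at ωB97M-V/def2-TZVP//B3LYP-D3(BJ)/ma-def2-SVP (with p functions on hydrogen) in a conductor-like polarizable continuum model of water.

Next, change the standard state and take both treatments again. The harmonic treatment now gives a barrier of 29.2 kcal/mol in free energy (harmonic, 1 M) above the reactant at its lowest located minimum at ωB97M-V/def2-TZVP//B3LYP-D3(BJ)/ma-def2-SVP (with p functions on hydrogen) in a conductor-like polarizable continuum model of water. The treatment after Grimme now gives a barrier of 29.1 kcal/mol in free energy (low modes after Grimme, 1 M) above the reactant at its lowest located minimum at ωB97M-V/def2-TZVP//B3LYP-D3(BJ)/ma-def2-SVP (with p functions on hydrogen) in a conductor-like polarizable continuum model of water.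

Where does the count begin? Every barrier so far starts from the reactant at its lowest located minimum. The path itself begins at the minimum at its reactant end, and that is a starting point of its own. Counted from there, the step has a barrier of 24.0 kcal/mol in electronic energy above the minimum at the reactant end of the path at ωB97M-V/def2-TZVP//B3LYP-D3(BJ)/ma-def2-SVP (with p functions on hydrogen) in a conductor-like polarizable continuum model of water.

Where does the step lead? The calculation gives a reaction energy of -5.5 kcal/mol in electronic energy between the minima at the two ends of the path at ωB97M-V/def2-TZVP//B3LYP-D3(BJ)/ma-def2-SVP (with p functions on hydrogen) in a conductor-like polarizable continuum model of water. You also get a reaction energy of -4.9 kcal/mol in electronic energy between the minima at the two ends of the path at B3LYP-D3(BJ)/ma-def2-SVP (with p functions on hydrogen) in a conductor-like polarizable continuum model of water.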